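In the reaction `C/[CH:9]=[CH:5]/[CH:7]=[CH2:8].CC(=O)OC[CH:3]=[O:6]>>CC(=O)OC[C@H:3]1[CH2:8][CH:7]=[CH:5][C@@H:9](C)[O:6]1`, the methyl member of a series of seven, the bonds to be made are C8-C3 and C9-O6. The diene `C/[CH:9]=[CH:5]/[CH:7]=[CH2:8]` offers its two terminal carbons, C8 and C9, and the dienophile `CC(=O)OC[CH:3]=[O:6]` offers the carbon C3 and the oxygen O6 of its carbonyl group. With C8 bonded to C3 and C9 bonded to O6, the atoms C3, O6, C9, C5, C7 and C8 lie in one ring of six atoms, as the product `CC(=O)OC[C@H:3]1[CH2:8][CH:7]=[CH:5][C@@H:9](C)[O:6]1` shows. In the drawn structures C3-O6 drops to a single bond, C5-C9 and C8-C7 each drop to a single bond, and C7-C5 rises to a double bond. No atom leaves either molecule, and the two molecules end up as one. All seven members share this scheme, and in all seven the reacting atoms form a ring of six atoms at the transition state. The dienophile is the same molecule throughout, and its acetoxymethyl group stays on C3.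

What changes from member to member is the group on C9, one of the two diene carbons that take a new bond, and the one that ends up bonded to O6. The varied group thus sits directly on a reacting atom, at the opposite terminus of the diene from C8. Read as drawn, the members fall into groups by the atom that joins the group to C9. Three members carry a halogen there: the bromo member `[CH2:8]=[CH:7]/[CH:5]=[CH:9]/Br`, the fluoro member `[CH2:8]=[CH:7]/[CH:5]=[CH:9]/F` and the chloro member `[CH2:8]=[CH:7]/[CH:5]=[CH:9]/Cl`. The methyl member joins C9 through carbon, the methylthio member `[CH2:8]=[CH:7]/[CH:5]=[CH:9]/SC` through sulfur and the nitro member `[CH2:8]=[CH:7]/[CH:5]=[CH:9]/[N+](=O)[O-]` through nitrogen, and the nitro group alone carries formal charges. The hydrogen member `[CH2:8]=[CH:7][CH:5]=[CH2:9]` has plain hydrogen on C9, which is a methylene end like C8. In each product the group stands on a ring carbon bonded to O6, and the acetoxymethyl group stands on C3, the other ring carbon bonded to O6.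

How high is the barrier in each member, and which other quantity changes along with it? Energies are given in electronic energy at ωB97M-V/def2-TZVP//B3LYP-D3(BJ)/def2-SVP in the gas phase and a barrier is counted from the separated molecules, unless something else is named. In the calculation, the lowest barriers in electronic energy above the separated molecules at ωB97M-V/def2-TZVP//B3LYP-D3(BJ)/def2-SVP in the gas phase in the series are about the same: 19.1 kcal/mol for the methylthio member, 19.8 kcal/mol for the fluoro member and 20.1 kcal/mol for the methyl member. With the nitro group on C9, the highest barrier in electronic energy above the separated molecules at ωB97M-V/def2-TZVP//B3LYP-D3(BJ)/def2-SVP in the gas phase in the series is 26.6 kcal/mol, for the nitro member. Among the other dienes, the barrier in electronic energy above the separated molecules at ωB97M-V/def2-TZVP//B3LYP-D3(BJ)/def2-SVP in the gas phase for the chloro member, 22.2 kcal/mol, is lower than that for the hydrogen member, 23.5 kcal/mol. The bromo diene has a barrier for the bromo member of 22.7 kcal/mol in electronic energy above the separated molecules at ωB97M-V/def2-TZVP//B3LYP-D3(BJ)/def2-SVP in the gas phase. The seven members cover a range of 7.5 kcal/mol between the lowest and the highest value of the barrier in electronic energy above the separated molecules at ωB97M-V/def2-TZVP//B3LYP-D3(BJ)/def2-SVP in the gas phase in the series.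

The first quantity to set beside these barriers is the energy of the whole reaction. In rising order of the reaction energy in electronic energy between the separate, relaxed molecules of the two sides at ωB97M-V/def2-TZVP//B3LYP-D3(BJ)/def2-SVP in the gas phase: the fluoro member, -36.6 kcal/mol; the bromo member, -31.8 kcal/mol, and the chloro member, -31.4 kcal/mol, and the nitro member, -30.8 kcal/mol, about the same; the methyl member, -29.7 kcal/mol; the hydrogen member, -27.8 kcal/mol, and the methylthio member, -27.7 kcal/mol, about the same. Does the reaction energy go along with the barrier here? Among the seven members, in seven of the thirteen pairs that differ in both, the lower barrier in electronic energy above the separated molecules at ωB97M-V/def2-TZVP//B3LYP-D3(BJ)/def2-SVP in the gas phase goes with the higher reaction energy between the separate, relaxed molecules of the two sides, in the other six with the lower: the two do not go one way together; in three further pairs the barrier differs though the reaction energy does not. By bond order is meant the Wiberg bond order in the IAO basis, at B3LYP-D3(BJ)/def2-SVP.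

How far has each new bond come at the transition state? C8-C3 has made 47% of its change in bond order at the transition state of the hydrogen member, and C9-O6 has made 35% of its change in bond order. The transition state of the hydrogen member is central. Turning to the halogens, C8-C3 has made 46% of its change in bond order at the transition state of the fluoro member, and C9-O6 has made 29% of its change in bond order. The transition state of the fluoro member is early. C8-C3 has made 51% of its change in bond order at the transition state of the chloro member, and C9-O6 has made 28% of its change in bond order. C8-C3 is further along than C9-O6 at the transition state of the chloro member, and the transition state of the chloro member is early. With sulfur on C9, C8-C3 has made 54% of its change in bond order at the transition state of the methylthio member, and C9-O6 has made 22% of its change in bond order. At the transition state of the methylthio member, C9-O6 is less advanced than C8-C3, and the transition state of the methylthio member is early. With nitrogen on C9, C8-C3 has made 52% of its change in bond order at the transition state of the nitro member, and C9-O6 has made 32% of its change in bond order. The transition state of the nitro member is central.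

What do the two forming distances measure in each member? The three halogen members have 2.04 Å for C8-C3 and 2.07 Å for C9-O6 at the transition state of the fluoro member, 1.97 Å for C8-C3 and 2.11 Å for C9-O6 at the transition state of the chloro member and 1.97 Å for C8-C3 and 2.11 Å for C9-O6 at the transition state of the bromo member. The two dienes joined to their group through carbon and through sulfur have 2.01 Å for C8-C3 and 2.10 Å for C9-O6 at the transition state of the methyl member and 1.92 Å for C8-C3 and 2.28 Å for C9-O6 at the transition state of the methylthio member. The remaining two dienes have 2.04 Å for C8-C3 and 2.06 Å for C9-O6 at the transition state of the hydrogen member and 1.96 Å for C8-C3 and 2.04 Å for C9-O6 at the transition state of the nitro member.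

Does the C8-C3 distance at the transition state go along with the barrier? Among the seven members, in seven of the twelve pairs that differ in both, the lower barrier in electronic energy above the separated molecules at ωB97M-V/def2-TZVP//B3LYP-D3(BJ)/def2-SVP in the gas phase goes with the longer C8-C3 distance at the transition state, in the other five with the shorter: the two do not go one way together; in four further pairs the barrier differs though that distance does not. And the C9-O6 distance at the transition state? Among the seven members, in nine of the eleven pairs that differ in both, the lower barrier in electronic energy above the separated molecules at ωB97M-V/def2-TZVP//B3LYP-D3(BJ)/def2-SVP in the gas phase goes with the longer C9-O6 distance at the transition state, in the other two with the shorter; in five further pairs the barrier differs though that distance does not.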